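In `CC(C)/[CH:7]=[S+:3]/[O-:1].c1coc([C:6]#[CH:4])n1>>CC(C)[C@@H:7]1[S:3][O:1][CH:4]=[C:6]1c1ncco1` two bonds have to be made, C7-C6 and O1-C4, and no bond has to be broken outright. C7-S3 drops to a single bond, and C6-C4 drops from a triple to a double bond. S3-O1 is drawn as a single bond on both sides; S3 bears a formal positive charge and O1 a formal negative one in the reactant, and both are neutral in the product.

Which atoms does each reactant bring? The sulfur reactant brings a chain of three atoms, C7, S3 and O1, joined in that sequence. C7 also carries one hydrogen and the isopropyl group. The other reactant brings the triple bond between C6 and C4: C4 is the terminal carbon with its hydrogen, and C6 carries the oxazole ring, which takes no part in the bond changes.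

How do the ends meet? The chain ends in C7 and O1, and the triple bond ends in C6 and C4. As drawn, C7 meets C6, the carbon with the oxazole ring, and O1 meets the terminal carbon C4. Both new bonds belong to the same step, and at its saddle point the reacting atoms form a ring of five atoms: C7, S3, O1, C4 and C6.

What does the product look like? A ring of five atoms is closed, running from C7 through S3, O1 and C4 to C6 and back to C7. C7 is now a stereocentre with its hydrogen and the isopropyl group. C6 carries the oxazole ring, C4 keeps its hydrogen, and the double bond of the ring lies between them.

How high is the saddle point? Each number in a solvent rests on single points at the gas-phase geometries, in electronic energy at B3LYP-D3(BJ)/def2-SVP, and is set against the gas phase; the barrier is counted from the complex of the two partners; up to 0.5 kcal/mol counts as about the same. The calculation gives this step a barrier of 16.6 kcal/mol in the gas phase.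

With the conductor-like model, acetonitrile raises the barrier by 1.0 kcal/mol; toluene raises it by 0.5 kcal/mol: the second counts as about the same as in the gas phase. With SMD, acetonitrile raises the barrier by 0.4 kcal/mol; toluene raises it by 0.2 kcal/mol: both count as about the same as in the gas phase. For acetonitrile SMD leaves the barrier 0.6 kcal/mol below the conductor-like model's, the larger of the two gaps between the models.

The charges are IAO charges. The labelled atoms are O1 and S3 of the sulfur-oxygen unit, C7 bonded to S3, and C4 and C6 of the triple bond; at them C7-C6 and O1-C4 form, C7-S3 drops to a single bond and C6-C4 drops from a triple to a double bond, while S3-O1 is drawn as a single bond on both sides. Signs aside, the labelled atoms bear 0.39 e less charge at the transition state than at the reactant end of the path. Of every 100 steps computed alike whose labelled atoms bear over 0.10 e less charge, signs aside, at the transition state, acetonitrile in the conductor-like model lowers the barrier in 31, leaves it about the same in 36 and raises it in 33: this step is one of the 33 with the higher barrier; in SMD acetonitrile leaves this step's barrier about the same. A basis as small as def2-SVP describes oxidised sulfur poorly. On the same geometries the more reliable ωB97M-V/def2-TZVP gives this step a gas-phase barrier of 24.1 kcal/mol.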